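Picture yourself handed only the drawn structures. The forecaster thought at once of a migration inside one molecule, in which the four reacting atoms would close up into a small ring at the transition state. The forecaster reasoned that such a tight ring should cost energy, so the barrier could not be small in its view. Against that, the forecaster argued that the nitrogen-oxygen single bond should be weak and that trading it for a double bond should pay well. It reasoned further that an alkynyl carbon should migrate readily between two oxygens, since its pi system could bridge them. What did that mean for the geometry? The forecaster expected the two breaking bonds to be moderately stretched, and it expected the bond changes to be roughly balanced between the reactant side and the product side. The forecaster concluded that the transition state would be central. Weighing ring against weak bond, the forecaster guessed a barrier of middling height.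

Now look at the structures yourself. The reactant is `C#[C:7][O:1][N:2](C)[O:9]C`. In it C7 is bonded to O1, O1 to N2, and N2 to O9. The products are `C#[C:7][O:9]C` and `C[N:2]=[O:1]`. Set the two sides next to each other: O9-C7 forms, O1-C7 breaks, N2-O9 breaks, and N2-O1 rises to a double bond. The atoms C7, O1, N2 and O9 make a ring of four at the saddle point.

What does that ring look like? The calculation gives lengths of 1.53 Å for O9-C7 and 1.48 Å for O1-C7 and 1.71 Å for N2-O9 at the transition state. You can set the two carbon-oxygen distances against each other: O1-C7 at the transition state, 1.48 Å, is shorter than O9-C7, 1.53 Å.

Lengths are one view; bond orders are another, and you need to know what the words mean: charges are IAO charges and bond orders are Wiberg bond orders in the IAO basis, at B3LYP-D3(BJ)/def2-SVP on the data set's geometries. The calculation gives O9-C7 with a bond order of 0.69 at the transition state, O1-C7 with a bond order of 0.79 and N2-O9 with a bond order of 0.64. The fourth bond of the ring appears as N2-O1 with a bond order of 1.04. How far has each bond come? On the new bond: O9-C7 stands at 60% of its change in bond order. On the two bonds that break: O1-C7 stands at 30% of its change in bond order, and N2-O9 stands at 36% of its change in bond order. Averaged over them, the three forming and breaking bonds have made 42% of their change in bond order on average. The calculation also gives a synchronicity of 0.79 at the transition state.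

Next come the energies, and here a convention is needed: unless something else is named, an energy here is an electronic energy at B3LYP-D3/TZVP in the gas phase, and a barrier is counted from the reactant as the data set optimised it on its own. Bond orders and charges are ours, at B3LYP-D3(BJ)/def2-SVP on the geometries of the RGD1 data set; the energies are that set's own, at B3LYP-D3/TZVP; the set assigned the saddle point to this reaction with a trained classifier, and it reports no path followed from it at a DFT level. How high is the saddle point? The calculation gives a barrier of 60.7 kcal/mol in electronic energy at B3LYP-D3/TZVP in the gas phase (above the reactant as the data set optimised it on its own). For the two sides it gives a -4.3 kcal/mol reaction energy in electronic energy at B3LYP-D3/TZVP in the gas phase (between the molecules of the two sides, each as the data set optimised it on its own). And the way back? The calculation gives a 65.0 kcal/mol reverse barrier in electronic energy at B3LYP-D3/TZVP in the gas phase (above the separate products, each as the data set optimised it on its own).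

Now you can go through the items one by one. On the look of the transition state: the blind forecast that the transition state would be central holds: the transition state is central. On the carbon-oxygen bond that breaks: the blind forecast of 1.80 Å for O1-C7 at the transition state was 0.32 Å too long. On the nitrogen-oxygen bond that breaks: the forecast of 1.95 Å for N2-O9 was 0.24 Å too long. On the height of the saddle point: the blind forecast of 38.0 kcal/mol for the barrier in electronic energy at B3LYP-D3/TZVP in the gas phase (above the reactant as the data set optimised it on its own) was 22.7 kcal/mol too low.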